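Let us begin with what the forecaster could see: the structures, the bonds that change, the level, the medium and the question. It could see no energy, no distance and no charge from the calculation. You get the same view: `COc1c(C)cnc(C[S@@+:3](c2nnc(-c3ccccc3[O-])o2)[O-:6])c1C.Fc1ccc([CH2:1][Br:8])cc1>>COc1c(C)cnc(C[S@@+:3](c2nnc(-c3ccccc3[O-])o2)[O:6][CH2:1]c2ccc(F)cc2)c1C.[Br-:8]`

What can you read off the drawing? In the first reactant, the substrate, O6 is bonded to S3 and bears a formal negative charge. A second formal negative charge stands on the oxygen of the benzene ring at the far end of the molecule. In the second reactant, the fluorobenzyl bromide, C1 carries Br8. O6-C1 forms and C1-Br8 breaks, and bromide appears as a separate anion.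

The step is a displacement of halide from an alkyl halide by an anion.

What would you forecast from that alone? The forecaster judged the sulfinyl oxygen to be a nucleophile of limited power. It reasoned that the anionic framework would make O6 more donating than the oxygen of a neutral sulfoxide. The forecaster argued that the step would create a new separation of charge. It expected a barrier above that of a true anionic nucleophile and below that of a neutral sulfoxide. The benzylic ring should help by stabilising a somewhat cationic carbon. The forecaster pictured a transition state with a strongly stretched carbon-bromine bond. It thought the bond to oxygen would stay long there.

Now for the calculation.

The neural network potential OrbMol v2 gave geometries and energies.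

Numbers mean gas-phase free energy (low modes after Grimme, 298 K, 1 atm), measured from the complex of both partners, unless noted.

How high is the climb? The calculation yields a barrier of 36.6 kcal/mol. The path was followed from one starting conformer.

The blind guess of 25.0 kcal/mol for the barrier lay 11.6 kcal/mol too low.

What does the top of that climb look like? GFN2-xTB provided charges and Wiberg bond orders.

Which partner carries what? The substrate has given up charge at the saddle point, and the fluorobenzyl bromide has taken up charge at the saddle point.

How do the three reacting atoms line up? The computed structure shows an angle O6-C1-Br8 of 158° in the transition state. Around the attacking oxygen you also find S3-O6 with a bond order of 1.47 in the transition state.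

Take the bond that breaks. The reactant has C1-Br8 measuring 1.97 Å at the reactant end, and the saddle point has a C1-Br8 distance of 2.86 Å in the transition structure.

The forecast of 2.50 Å for C1-Br8 was 0.36 Å too short.

Beside that length stands C1-Br8 with a bond order of 0.27.

And the bond being made? The saddle point gives O6-C1 with a bond order of 0.50, and the product shows O6-C1 of length 1.50 Å at the path's end. The computed saddle point has O6-C1 of length 1.76 Å at the saddle point.

The forecast of 2.00 Å for O6-C1 lay 0.24 Å too long. The potential approximates ωB97M-V in def2-TZVPD.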